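I start by reading the drawing: `COC(=O)[N:5]=[N+:9]=[N-:7].CNC(=O)[CH:6]=[CH2:4]>>CNC(=O)[C@@H:6]1[N:7]=[N:9][N:5](C(=O)OC)[CH2:4]1`. Two bonds have to form, N5-C4 and N7-C6. As drawn, no bond breaks outright. C4-C6 drops to a single bond. N5-N9 drops to a single bond. N9-N7 stands double on both sides of the drawing. I place the groups next. The methoxycarbonyl group stands on N5, the methylamide group stands on C6, and C4 is the methylene end. The product holds a ring of five atoms: C4, C6, N7, N9 and N5. As drawn, from left to right, this step is a 1,3-dipolar cycloaddition of an azide to an alkene. In the transition state a carbonyl group is s-cis to the reacting double bond beside it, and the reacting atoms form a ring of five.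

I have three questions. How high is this saddle point? What becomes of that height as I go through the kinds of energy? Where does the step end?

I fix my convention now: unless something else is named, barriers are counted from the separated molecules and given in electronic energy, in the gas phase, at ωB97M-V/def2-TZVP//B3LYP-D3(BJ)/def2-SVP. The calculation gives a barrier that comes to 17.6 kcal/mol in electronic energy above the separated molecules at ωB97M-V/def2-TZVP//B3LYP-D3(BJ)/def2-SVP in the gas phase. That is my starting number, and I move on. Zero-point energy is the first correction. I write down a barrier that comes to 18.6 kcal/mol in electronic energy with zero-point energy above the separated molecules at ωB97M-V/def2-TZVP//B3LYP-D3(BJ)/def2-SVP in the gas phase. Enthalpy is next, and here I note a barrier that comes to 18.2 kcal/mol in enthalpy above the separated molecules at ωB97M-V/def2-TZVP//B3LYP-D3(BJ)/def2-SVP in the gas phase. Now I take free energy with plain harmonic vibrations. The step has a barrier that comes to 30.5 kcal/mol in free energy (harmonic, 1 atm) above the separated molecules at ωB97M-V/def2-TZVP//B3LYP-D3(BJ)/def2-SVP in the gas phase.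

The low modes need a word. In the treatment after Grimme, each vibration's entropy lies between that of a harmonic oscillator and that of a free rotor, the softer the vibration the closer to the rotor, while zero-point energy and enthalpy stay harmonic. With that treatment I write a barrier that comes to 31.8 kcal/mol in free energy (low modes after Grimme, 1 atm) above the separated molecules at ωB97M-V/def2-TZVP//B3LYP-D3(BJ)/def2-SVP in the gas phase.

The standard state is my last switch. Back with harmonic vibrations, I record a barrier that comes to 28.6 kcal/mol in free energy (harmonic, 1 M) above the separated molecules at ωB97M-V/def2-TZVP//B3LYP-D3(BJ)/def2-SVP in the gas phase. With the low modes treated again, I record a barrier that comes to 29.9 kcal/mol in free energy (low modes after Grimme, 1 M) above the separated molecules at ωB97M-V/def2-TZVP//B3LYP-D3(BJ)/def2-SVP in the gas phase.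

That settles the barrier, so I turn to where the step leads. The path has a reaction energy of -21.1 kcal/mol in electronic energy between the minima at the two ends of the path at B3LYP-D3(BJ)/def2-SVP in the gas phase. The step shows a reaction energy of -24.7 kcal/mol in electronic energy between the minima at the two ends of the path at ωB97M-V/def2-TZVP//B3LYP-D3(BJ)/def2-SVP in the gas phase.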